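Bonds to keep straight in `[BH3-:6][NH3+:7].COC(C[C:5](C)=[O:9])OC>>[BH2:6][NH2:7].COC(C[C@H:5](C)[OH:9])OC`: H7-O9 and H6-C5 form, H7-N7 and B6-H6 break.

As drawn, from left to right, this step is a transfer of two hydrogens from an amine borane to a carbonyl group.

Now the account, partner by partner. On the left stands `[BH3-:6][NH3+:7]`, the amine borane: one boron, B6, bonded to one nitrogen, N7, with three hydrogens on each of them. As drawn, B6 carries the formal minus charge and N7 the formal plus charge. Of those six hydrogens, two take part: H6 on B6 and H7 on N7. The other four stay where they are. Note to self: H6 and H7 start on neighbouring atoms, at the two ends of B6-N7.

The other partner is `COC(C[C:5](C)=[O:9])OC`, a ketone that also carries a dimethyl acetal. Its reacting atoms are the carbonyl pair, C5 and O9. C5 bears a methyl group and a methylene group, and that methylene links it to the acetal carbon, which holds two methoxy groups. O9 is bonded to C5 alone.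

Now follow each hydrogen. H6 goes from boron to carbon, ending on C5. H7 goes from nitrogen to oxygen, ending on O9. C5-O9 drops to a single bond, and O9 becomes a hydroxyl oxygen. C5 then holds four different groups: the former H6, the hydroxyl group, the methyl group and the methylene group. The alcohol `COC(C[C@H](C)O)OC` is drawn with one configuration at that centre, and its acetal carbon still has both methoxy groups.

The other product is `[BH2:6][NH2:7]`. B6 and N7 each keep two hydrogens there, and the drawing has no formal charges on them. B6-N7 is drawn as a single line on both sides of the arrow, so the drawing alone says nothing about that bond.

So the atoms to watch are B6, N7, C5, O9, H6 and H7. How far have the four forming and breaking bonds come at the saddle point?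

Counted from the complex of the two partners, the energies are electronic, at B3LYP-D3(BJ)/def2-SVP in the gas phase; how far a bond has come is measured by the share made of its change in Wiberg bond order from end to end of the path. This step's barrier is 14.8 kcal/mol and its reaction energy -13.7 kcal/mol. At the saddle point H7-O9 measures 1.31 Å (bond order 0.33), H6-C5 measures 1.41 Å (bond order 0.40), H7-N7 measures 1.18 Å (bond order 0.56) and B6-H6 measures 1.35 Å (bond order 0.53). On the mean the four forming and breaking bonds have come 38% of their way at the saddle point; the 97 steps of its class computed alike show a median of 38%, eight of ten between 35% and 41%: this step lies inside that span. Halved at the median of their reaction energies, -15.3 kcal/mol, these steps show a median of 38% at the saddle points of the more downhill half and of 39% in the other half: in this class the two halves do not part clearly; this step is of the less downhill half. Three classes computed alike, in the order of their median reaction energies, each with that median and with the median of how far the bonds have come at its saddle points: a 1,3-dipolar cycloaddition of a diazo compound to an alkyne, 233 steps: -44.0 kcal/mol, 27%; this step's class, 97 steps: -15.3 kcal/mol, 38%; a retro-Diels-Alder loss of an alkyne from a 7-oxanorbornadiene to a furan, 90 steps: +11.2 kcal/mol, 60%.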